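Reading this as a synthetic chemist, I start with what the forecaster had in hand: the drawn structures, the bonds that change, the level, the medium and the questions to answer. It had no energy, no distance and no other number from the calculation. The drawing is this: `CC(C)O/[C:5](=[C:7](\C)[O:8][C:3](C)=O)[C:9](C(F)(F)F)=[O:1]>>CC(C)O/[C:5]([C:7](C)=[O:8])=[C:9](\C(F)(F)F)[O:1][C:3](C)=O`.

On the left, the acetyl carbon C3 sits on O8. O8 sits on C7, which carries a methyl group and is double-bonded to C5. C5 carries the isopropoxy group and is joined to C9, and C9 carries the trifluoromethyl group and the ketone oxygen O1. On the right, the acetyl carbon sits on O1 and the double bond lies between C5 and C9. C7 has become a ketone carbon, with O8 as its oxygen, and it still carries its methyl group. The isopropoxy group stays on C5 throughout.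

The step drawn here, read from left to right, is a 1,5-shift of an acyl group between the two oxygens of an enol ester of a 1,3-dicarbonyl compound.

Read from the drawing, the new bond O1-C3 forms and O8-C3 breaks. C9-C5 and C7-O8 each rise to a double bond, while O1-C9 and C5-C7 each drop to a single bond. Both sides hold the same atoms, with the acetyl group moved from one oxygen to the other.

The forecaster pictured C3 leaving O8 and being caught by O1 in a cyclic transition state, with the double bonds shifting along the skeleton. It reasoned that the ketone and the enol ester would simply trade places. The forecaster judged that the trifluoromethyl ketone should have only a small effect on the energy of the two ends, so the transition state should be central. The forecaster thought that the isopropoxy group on C5 should help make O1 nucleophilic and bring the barrier down somewhat. It reasoned from acyl transfer through a ring of this kind to a single figure for the barrier. The forecaster expected both carbon-oxygen bonds at C3 to be long and comparable at the transition state, and O1-C3 should be the slightly longer one.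

How long are the two bonds that share the acetyl carbon? The yardstick for the moving group is O8-C3 at 1.38 Å at the reactant end of the path and O1-C3 at 1.39 Å at the product end of the path. On the forming side, next comes O1-C3 at 1.76 Å at the transition state; the forecast of 1.92 Å for O1-C3 is 0.16 Å longer than the calculated value. On the breaking side stands O8-C3 at 1.77 Å. The forecast of 1.78 Å for O8-C3 is 0.01 Å longer than the calculated value and counts as a hit. O1-C3 at the transition state, 1.76 Å, and O8-C3, 1.77 Å, are about the same.

Distances alone leave open how far the electrons have moved, and that calls for bond orders. The charges are IAO charges and the bond orders are of Wiberg's kind, in the IAO basis. The two bonds at the acetyl carbon carry a bond order of 0.45 for O1-C3 at the transition state and a bond order of 0.45 for O8-C3. The carbon-carbon part of the skeleton has a bond order of 1.36 for C9-C5 and a bond order of 1.26 for C5-C7. The carbon-oxygen bonds of the skeleton have a bond order of 1.43 for C7-O8 and a bond order of 1.39 for O1-C9.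

How far along the path does this structure stand? O1-C3 stands at 46% of its change in bond order, and O8-C3 stands at 55% of its change in bond order. On average the two forming and breaking bonds stand at 50% of their change in bond order. The same structure has a synchronicity of 0.91 at the transition state. The blind forecast that the transition state would be central holds: this is a central transition state. The path runs in one stage.

That leaves the energy, which is what a chemist planning around this step wants to see. What follows is electronic energy at B3LYP-D3(BJ)/def2-SVP in the gas phase wherever nothing else is named, with each barrier counted from the reactant at its lowest located minimum. The balance between the two sides of the drawing is a reaction energy in electronic energy between the separate, relaxed molecules of the two sides at B3LYP-D3(BJ)/def2-SVP in the gas phase that comes to 0.8 kcal/mol. How high is the climb between them? The climb comes out as a 15.5 kcal/mol barrier in electronic energy above the reactant at its lowest located minimum at B3LYP-D3(BJ)/def2-SVP in the gas phase. The blind forecast of 23.0 kcal/mol for the barrier in electronic energy above the reactant at its lowest located minimum at B3LYP-D3(BJ)/def2-SVP in the gas phase lies 7.5 kcal/mol over the calculated value.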